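Let us begin with what the forecaster had in front of it: the two structures, the bonds that change, the level, the medium and the question. It had no number from the calculation, neither an energy nor a distance nor a charge. We put the same drawing on the board: `CN(C)C(=O)[CH:5]=[N+:8]=[N-:2].C[C:4]#[C:6]c1ncco1>>CN(C)C(=O)[C@@H:5]1[N:8]=[N:2][C:4](C)=[C:6]1c1ncco1`. As drawn, from left to right, this step is a 1,3-dipolar cycloaddition of a diazo compound to an alkyne. Partner A is `CN(C)C(=O)[CH:5]=[N+:8]=[N-:2]`, which bears N2, C5 and N8, and partner B is `C[C:4]#[C:6]c1ncco1`, which bears C4 and C6.

Let us read the drawing. C5 carries one hydrogen and the dimethylamide group, and it is bonded to N8, which is bonded to the terminal N2. On the other molecule, C4 carries a methyl group and C6 carries the oxazole ring, with the triple bond between them. Two new bonds are drawn: C5-C6 forms and N2-C4 forms. A five-membered ring closes through C5, N8, N2, C4 and C6, and C5 keeps its hydrogen and its amide.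

What can one say from there with no numbers at all? The forecaster reasoned that the amide on C5 and the oxazole ring on C6 should activate both partners. It judged that an internal alkyne would be a reluctant partner. It expected the methyl on C4 and the amide on C5 to resist the approach somewhat. From that balance the forecaster guessed a figure for the barrier.

The forecaster argued that overlap between the two carbon ends would be larger than overlap at the methyl-bearing C4. It expected C5-C6 to be the more advanced of the two new bonds at the transition state. It guessed a length for each of them. It expected the ring closure to release energy. The forecaster reasoned that new bonds still long against their final lengths would mean an early transition state.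

Now we turn to the calculation, with one convention for all that comes: unless the sentence names something else, read every energy as electronic energy at B3LYP-D3(BJ)/def2-TZVP on geometries from B3LYP-D3(BJ)/def2-SVP in the gas phase and every barrier as measured from the complex of the two partners.

We start with the frontier orbitals of the two molecules. Partner A has the HOMO of partner A at -6.5 eV at B3LYP-D3(BJ)/def2-SVP and the LUMO of partner A at -1.9 eV at B3LYP-D3(BJ)/def2-SVP. Partner B has the HOMO of partner B at -6.4 eV at B3LYP-D3(BJ)/def2-SVP and the LUMO of partner B at -1.0 eV at B3LYP-D3(BJ)/def2-SVP. The gap from the HOMO of partner B to the LUMO of partner A at B3LYP-D3(BJ)/def2-SVP, 4.5 eV, is smaller than the gap from the HOMO of partner A to the LUMO of partner B at B3LYP-D3(BJ)/def2-SVP, 5.5 eV.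

Now the path itself. The path runs in one stage. How high is its saddle point? The barrier in electronic energy above the complex of the two partners in the gas phase, always with the saddle point and the minima on both sides as optimised at B3LYP-D3(BJ)/def2-SVP, comes to 23.5 kcal/mol at B3LYP-D3(BJ)/def2-SVP, 24.7 kcal/mol at M06-2X/6-31G(d), 26.1 kcal/mol at ωB97X-D/6-311+G(d,p), 27.4 kcal/mol at ωB97X-D/def2-TZVP and 24.8 kcal/mol at B3LYP-D3(BJ)/def2-TZVP. The blind forecast of 18.0 kcal/mol for the barrier in electronic energy above the complex of the two partners at B3LYP-D3(BJ)/def2-TZVP//B3LYP-D3(BJ)/def2-SVP in the gas phase lies 6.8 kcal/mol under the calculated value.

What happens when we surround the molecules with a continuum? At B3LYP-D3(BJ)/def2-SVP, in electronic energy, the SMD (solvation model based on density) continuum model of acetonitrile in place of the gas phase moves the barrier, counted from the complex of the two partners, by 0.3 kcal/mol: the two values count as about the same. At B3LYP-D3(BJ)/def2-SVP, in electronic energy, the SMD (solvation model based on density) continuum model of toluene in place of the gas phase moves the barrier, counted from the complex of the two partners, by 0.3 kcal/mol: the two values count as about the same. For the whole step we have a -39.8 kcal/mol reaction energy in electronic energy between the minima at the two ends of the path at B3LYP-D3(BJ)/def2-TZVP//B3LYP-D3(BJ)/def2-SVP in the gas phase.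

Next we go to the geometry of the saddle point and take the new bonds one at a time. The optimised structure has C5-C6 at 2.25 Å at the transition state; the forecast of 2.25 Å for C5-C6 is exactly the calculated value and counts as a hit. On the nitrogen side, the saddle point shows N2-C4 at 2.20 Å. The forecast of 2.60 Å for N2-C4 is 0.40 Å longer than the calculated value. For scale, the ring of the product has C5-C6 at 1.50 Å at the product end of the path and N2-C4 at 1.42 Å.

One more convention before we go on: charges are IAO charges and bond orders are Wiberg bond orders in the IAO basis, at B3LYP-D3(BJ)/def2-SVP. We look at the termini of partner A. For C5 we set a charge of -0.28 e on C5 at the reactant end of the path beside a charge of -0.17 e on C5 at the transition state. For N2 the pair is a charge of -0.13 e on N2 at the reactant end of the path and a charge of -0.09 e on N2 at the transition state.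

With that on the board, how far have the bonds come? Inside the partners we find a bond order of 1.29 for C5-N8, a bond order of 2.40 for C6-C4 and a bond order of 2.26 for N8-N2. The bond order of C5-C6 at the transition state, 0.29, and that of N2-C4, 0.30, are about the same. C5-C6 stands at 29% of its change in bond order at the transition state, and N2-C4 stands at 27% of its change in bond order. On average the two forming bonds stand at 28% of their change in bond order. The blind forecast that the transition state would be early holds: the saddle point is early. For steps of this kind the more reliable ωB97M-V/def2-TZVP puts the reaction energy about 8 kcal/mol lower than B3LYP-D3(BJ)/def2-TZVP does, which would make it about -48 kcal/mol for this step.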